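`C[N+:5](=[CH2:3])[CH2-:6].COCC[C:7]#[CH:4]>>COCC[C:7]1=[CH:4][CH2:3][N:5](C)[CH2:6]1`

`C[N+:5](=[CH2:3])[CH2-:6].FC(F)(F)C[C:7]#[CH:4]>>C[N:5]1[CH2:3][CH:4]=[C:7](CC(F)(F)F)[CH2:6]1`

Taken from left to right as drawn, the one reaction is a 1,3-dipolar cycloaddition of an azomethine ylide to an alkyne and so is the other.

The methoxymethyl member and the trifluoromethyl member share one left-hand molecule, the azomethine ylide `C[N+:5](=[CH2:3])[CH2-:6]`. Its N5 bears a methyl group and a formal positive charge; N5 is double-bonded to the methylene carbon C3 and single-bonded to C6, a methylene end with a formal negative charge. Beside the ylide stands, in each member, a terminal alkyne whose triple bond joins C4, which carries a hydrogen, to C7, which carries the side chain. The right-hand side of each member is one neutral molecule with a ring of five atoms: N5, C3, C4, C7 and C6. Two bonds are new on that side: C3-C4 and C6-C7 form. C3-N5 drops to a single bond, and the formal charges on N5 and C6 are gone. C4-C7, a triple bond on the left-hand side, is a double bond on the right-hand side. No two atoms bonded on the left-hand side stand unbonded on the right-hand side. The one changed group is the methoxymethyl group of the methoxymethyl member and the trifluoromethyl group of the trifluoromethyl member. On both sides of each reaction it stands on a methylene carbon bonded to C7, one carbon away from that atom.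

Right-hand side less left-hand side, taken between the separate, relaxed molecules of the two sides: that is either member's reaction energy; lower means more negative or less positive, and a lower member is named only where the two differ by more than 1.0 kcal/mol; only the medium changes; the reaction energies stay electronic and at B3LYP-D3(BJ)/def2-SVP; in the solvent model no structure is relaxed again: reactants and products stand as optimised in the gas phase.

Taken in the gas phase, the reaction energy is -85.4 kcal/mol in the methoxymethyl member's case and -88.5 kcal/mol in the trifluoromethyl member's; the trifluoromethyl member's reaction energy is the lower of the two, by 3.1 kcal/mol.

The methoxymethyl member's reaction energy in a conductor-like polarizable continuum model of toluene amounts to -83.5 kcal/mol, the trifluoromethyl member's to -86.4 kcal/mol; the difference comes to 2.9 kcal/mol, and the lower value belongs to the trifluoromethyl member.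

The difference, the trifluoromethyl member's reaction energy less the methoxymethyl member's, is what a formal exchange would cost or give: the trifluoromethyl member's reaction forwards together with the methoxymethyl member's backwards.

From the gas phase to the conductor-like model of toluene, +1.9 kcal/mol is the shift of the methoxymethyl member's reaction energy and +2.1 kcal/mol that of the trifluoromethyl member's; the difference was -3.1 kcal/mol and becomes -2.9 kcal/mol: a change of 0.2 kcal/mol.

In this class, where 545 pairs of 374 reactions are counted, the median sizes are 2.3 kcal/mol for the shift of a reaction energy and 0.4 kcal/mol for the change of a difference; in eight pairs out of ten the change stays at 0.8 kcal/mol or less; a lower member can be named in the gas phase in 468 pairs: in the conductor-like model of toluene the same member is lower in 462, the other in none, and the call is too close in 6; this pair was itself counted.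

For one more pair from the class, take the difference in the conductor-like model of toluene to be its value in the gas phase: within 0.8 kcal/mol of that value eight times out of ten; in 462 of the 468 ranked pairs the lower member stays the same; for a single reaction energy the median shift is 2.3 kcal/mol, two times the difference's 0.4 kcal/mol or more; the accuracy of the continuum model is not what these counts test.

The rule, applied to this pair, misses by 0.2 kcal/mol, within the 0.8 kcal/mol allowed; and the trifluoromethyl member keeps the lower reaction energy from the gas phase to the conductor-like model of toluene.

How often such an estimate holds was counted on some computed cases of the class; for further cases it may hold less often.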